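Reactant end of the path, every bond here still as drawn on the left of this reaction: `CC[C:7]#[N+:8][CH2-:2].C/[CH:1]=[CH:3]\[N+](=O)[O-]>>CC[C:7]1=[N:8][CH2:2][C@H:1](C)[C@@H:3]1[N+](=O)[O-]`. On one side stands `CC[C:7]#[N+:8][CH2-:2]`. C2 is a methylene end with the formal minus charge. It is bonded to N8, which has the formal plus charge and a triple bond to C7, and C7 carries an ethyl group and no hydrogen. On the other side stands `C/[CH:1]=[CH:3]\[N+](=O)[O-]`. C1 carries a methyl group, C3 carries the nitro group, each of the two has one hydrogen, and C1 and C3 share a double bond. As drawn, from left to right, this step is a 1,3-dipolar cycloaddition of a nitrile ylide to an alkene.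

The product `CC[C:7]1=[N:8][CH2:2][C@H:1](C)[C@@H:3]1[N+](=O)[O-]` has a five-membered ring. Going round it by labels: C7, N8, C2, C1, C3, and back to C7. Two bonds form, C7-C3 and C2-C1, and C3-C1 drops to a single bond. So the methylene end C2 ends up bonded to the carbon with the methyl group, and C7 to the carbon with the nitro group. The formal charges are gone from the drawing of the product. The ring holds one double bond, between C7 and N8, and C7 keeps its ethyl group.

Conventions for everything below: barriers are counted from the complex of the two partners; unless something else is named they are given in electronic energy, in the gas phase, at B3LYP-D3(BJ)/def2-SVP. The bond orders are of Wiberg's kind, in the IAO basis.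

Watch the atom pairs C7 and C3, C2 and C1: 1% of the way along the stretch of the path in which the bonds change the electronic energy at B3LYP-D3(BJ)/def2-SVP in the gas phase lies 1.8 kcal/mol above the complex of the two partners; C7-C3 measures 2.74 Å (bond order 0.05), C2-C1 measures 3.00 Å (0.08).

Where does the transition state lie? The transition state comes at 33% of the stretch of the path in which the bonds change.

How high does it stand? The calculation has a barrier of 3.4 kcal/mol at B3LYP-D3(BJ)/def2-SVP in the gas phase, in electronic energy, above the complex of the two partners. Right beside it stands a barrier of 4.7 kcal/mol at ωB97M-V/def2-TZVP//B3LYP-D3(BJ)/def2-SVP in the gas phase, in electronic energy, above the complex of the two partners.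

How far have the two forming bonds come at that saddle point? The two forming bonds have made 18% of their change in bond order at the transition state, on average: by that measure (under 40% early, over 60% late) it is early; where it lies on the way, in per cent of the stretch, is another measure. Along the path the bonds change in one stage.

Look again at C7-C3 and C2-C1: 97% of the way along the stretch of the path in which the bonds change the electronic energy at B3LYP-D3(BJ)/def2-SVP in the gas phase lies 49.1 kcal/mol below the complex of the two partners; C7-C3 measures 1.72 Å (bond order 0.86), C2-C1 measures 1.58 Å (0.95).

The path goes on beyond the point at 97% of that stretch: the energy there is still 15.9 kcal/mol above the minimum at the product end of the path. For the whole step the calculation finds a -65.0 kcal/mol reaction energy at B3LYP-D3(BJ)/def2-SVP in the gas phase, in electronic energy, between the minima at the two ends of the path. B3LYP-D3(BJ)/def2-SVP puts this step's reaction energy too high: on the same geometries ωB97M-V/def2-TZVP gives -74.3 kcal/mol.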